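`c1cc(ccc1)N[C:4]([N:3]1[CH2:7][CH2:2][CH:9]([CH2:8][CH2:6]1)[CH2:5]n1cc(c(c2c1cccc2)=O)C(O)=O)=[O:1]`

Same on both sides of this step: every bond, the quinolone with its carboxylic acid and ketone, the methylene C5 joining the quinolone nitrogen to C9, and the urea on N3 with C4, O1 and the phenylamino arm. The molecule: `c1cc(ccc1)N[C:4]([N:3]1[CH2:7][CH2:2][CH:9]([CH2:8][CH2:6]1)[CH2:5]n1cc(c(c2c1cccc2)=O)C(O)=O)=[O:1]`. The moving part is the ring C8-C6-N3-C7-C2-C9, closed by the bond from C9 to C8. No bond forms or breaks: this is a piperidine ring passing out of its chair. C5 on C9 is equatorial in the starting chair.

The forecaster started from the familiar cost of taking a cyclohexane-like chair over a half-chair-like crest into a twist-boat. N3 changed that picture: it carries the urea carbonyl C4, so the forecaster took it as almost flat, already partway to the crest geometry, with fewer gauche and eclipsing contacts around it for want of an axial hydrogen, and both numbers came down a notch. The urea had to stay planar through the motion, so torsions about N3-C4 were expected to adjust only a little while O1 and the phenylamino arm followed along. C5 could stay pseudo-equatorial in the twist-boat, which pointed to only a small penalty from new contacts with the hydrogens on C2 and C8. The hydrogen bond between acid and ketone on the quinolone sat far off as a spectator, and contact between the urea and the aromatic system looked unlikely to help the end form in the gas phase. The forecaster then committed to both figures a little under the cyclohexane baseline.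

Both energies and geometries are those of OrbMol v2, which is a neural network potential. Geometry first. A chair lies at the start and a twist-boat at the end. In the chair the angle sum at N3 is about 350°, at the transition state 360°, in the twist-boat about 350°. The ring's puckering amplitude reads 0.62 Å in the transition state, against 0.57 Å in the chair and 0.79 Å in the twist-boat. At the saddle point the twist about N3-C4 (zero when flat) comes to about 5°.

Now the energies. Counting starts at the starting minimum, with gas-phase electronic energy, where nothing else is named. The path crosses a saddle point 6.3 kcal/mol above the start in electronic energy, which comes with a barrier of 6.4 kcal/mol in free energy at 298 K, low modes after Grimme. The path began from a single initial conformer. The end lies 3.7 kcal/mol above the start in electronic energy. In free energy at 298 K the end lies at 3.7 kcal/mol against the start. That leaves 2.6 kcal/mol in electronic energy for the reverse step. The potential imitates ωB97M-V in def2-TZVPD. Now the scorecard. For the barrier in electronic energy the guess came to 10.0 kcal/mol, 3.7 kcal/mol too high. For the end minus the start in electronic energy the guess stood at 4.8 kcal/mol, 1.1 kcal/mol too high. This is the first leg of a ring inversion; the way on to the other chair was not computed.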